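A: Start with what is drawn. The step is `CC(=O)O[C:2]1=[CH:4][C@:3](C)([C:6](C)=O)[CH:5]=[CH:8]1>>CC(=O)O[C:2]1=[CH:8][CH:5]=[C:3](C)[C@H:4]1[C:6](C)=O`. The ring has five carbon atoms. C3 carries a methyl group and an acetyl group, joined through its carbonyl carbon C6, which also bears a methyl group of its own. The ring neighbours of C3 are C4 and C5, each with one hydrogen. C4 is double-bonded to C2, which carries the acetoxy group, and C5 is double-bonded to C8.

B: Which bonds have to change?

A: C6-C4 forms and C6-C3 breaks. C3-C5 and C2-C8 rise to double bonds, while C4-C2 and C8-C5 drop to single bonds. C3 keeps its methyl group, and C4 ends up with its hydrogen and the acetyl group.

The step drawn here, read from left to right, is a [1,5]-sigmatropic shift of an acyl group around a cyclopentadiene ring.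

B: What would one expect from the structures alone?

A: The forecaster pictured a bridged arrangement with C6 partly bonded to both C3 and C4. It reasoned that the migrating carbon must stay attached to the ring framework throughout. It expected the two bonds to change together, on a path with a single stage and one saddle. The forecaster reasoned that both ends would be dienes of comparable stabilization, so the saddle should sit near the middle of the path. The forecaster judged that the shift would demand partial rupture of a strong carbon-carbon single bond with no strong charge stabilization. It thought the oxygen on C2 too remote to help much.

B: Then to the calculation. Which conventions apply?

A: Barriers are counted from the minimum at the reactant end of the path; unless something else is named they are given in electronic energy, in the gas phase, at B3LYP-D3(BJ)/def2-SVP. Bond orders are Wiberg bond orders in the IAO basis.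

B: Take C6 on the reactant side. How far does it stand from C3 and from C4?

A: At 1% of the stretch of the path in which the bonds change the electronic energy at B3LYP-D3(BJ)/def2-SVP in the gas phase is 5.9 kcal/mol above the minimum at the reactant end of the path, with C6-C4 at 2.30 Å (bond order 0.06), C6-C3 at 1.59 Å (0.86).

B: What shape does the path have?

A: The blind forecast that the path would run in one stage holds: the path has a single stage.

B: Where does the transition state lie?

A: The transition state lies at 58% of the stretch of the path in which the bonds change. The blind forecast that the transition state would be central holds: the two forming and breaking bonds have made 49% of their change in bond order at the transition state, on average: by that measure (under 40% early, over 60% late) it is central; where it lies on the way, in per cent of the stretch, is another measure.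

B: How high is the climb?

A: The climb comes out as a barrier of 26.8 kcal/mol in electronic energy above the minimum at the reactant end of the path at ωB97M-V/def2-TZVP//B3LYP-D3(BJ)/def2-SVP in the gas phase. Along the path itself the calculation has a barrier of 22.7 kcal/mol in electronic energy above the minimum at the reactant end of the path at B3LYP-D3(BJ)/def2-SVP in the gas phase. The blind forecast of 35.0 kcal/mol for the barrier in electronic energy above the minimum at the reactant end of the path at B3LYP-D3(BJ)/def2-SVP in the gas phase was 12.3 kcal/mol too high.

B: Do the two bonds change together or one after the other?

A: The blind forecast that the two bonds would change together along the path has the numbers leaning against it: they put the breaking of C6-C3 ahead, though not by enough on every measure for a firm call. Bond by bond, C6-C4 reaches half of its change at 62% of the stretch of the path in which the bonds change, and C6-C3 reaches half of its change at 55% of that stretch.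

B: Now look at C6 on the far side of the saddle. Where does it stand from C4 and from C3?

A: At 97% of the stretch of the path in which the bonds change the electronic energy at B3LYP-D3(BJ)/def2-SVP in the gas phase is 5.5 kcal/mol above the minimum at the reactant end of the path, with C6-C4 at 1.58 Å (bond order 0.87), C6-C3 at 2.30 Å (0.06). At 97% of that stretch the path is not yet at its end: the energy there lies 11.2 kcal/mol above the minimum at the product end of the path. The step has a reaction energy of -5.7 kcal/mol in electronic energy between the minima at the two ends of the path at B3LYP-D3(BJ)/def2-SVP in the gas phase.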